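`[H]/N=[CH:1]/[NH:4][C:8](NC)=[O:6]`

O6-C1 has to be made and N4-C1 has to be broken to get from one side to the other of `[H]/N=[CH:1]/[NH:4][C:8](NC)=[O:6]>>[H]/N=[CH:1]/[O:6]/[C:8](NC)=[N:4]/[H]`. The class of this step gathers steps that start from one molecule, drawn from two public data sets and recomputed alike, in each of which, as here, a carbon-oxygen bond forms, a carbon-nitrogen bond breaks, a carbon-nitrogen single bond becomes a double bond and a carbon-oxygen double bond becomes a single bond. Of a structure only the changing bonds, and which of them have an atom in common, decide on membership; 10 non-hydrogen atoms is the largest member's size.

What is the starting molecule? It is a urea with a methyl group on one of its nitrogens. C8 bears the double-bonded oxygen O6, the methylamino group and N4. N4 bears one hydrogen and links C8 to C1. C1 bears one hydrogen and is double-bonded to a nitrogen that carries a hydrogen of its own, and these atoms make up an iminomethyl group on N4.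

What has to happen at the reacting atoms? The iminomethyl group passes from N4 to O6, with C1 as its point of attachment. At the saddle point C1, N4, C8 and O6 form a ring of four atoms. C8-N4 rises to a double bond, and C8-O6 drops to a single bond.

What is new in the product? The product is an isourea. O6 now bridges C1 and C8, and N4 is an imine nitrogen bearing one hydrogen. C8 keeps the methylamino group, and C1 now stands between O6 and its own imine nitrogen.

Geometries from B3LYP-D3(BJ)/def2-SVP; on them electronic energies in the gas phase, barriers from the minimum at the reactant end of the path.

Between B3LYP-D3(BJ)/def2-SVP and ωB97M-V/def2-TZVP this step's barrier moves by -2.9 kcal/mol: from 63.6 kcal/mol to 60.7 kcal/mol. Over 122 steps of the class, computed alike, that change has a median of -1.3 kcal/mol; its middle eight tenths run from -2.6 kcal/mol to +2.0 kcal/mol: this step lies under the lower end of that span. Here the allowance outweighs the class's median move, -1.3 kcal/mol; for a next step of this class computed alike, add the class's median to its barrier at B3LYP-D3(BJ)/def2-SVP and allow 3.3 kcal/mol either way for the barrier at ωB97M-V/def2-TZVP: of the steps counted, eight of ten or more bear that out. This step's own barriers, 63.6 kcal/mol at B3LYP-D3(BJ)/def2-SVP and 60.7 kcal/mol at ωB97M-V/def2-TZVP, differ by 2.9 kcal/mol; once the median is added the distance is 1.6 kcal/mol (the sum: 62.3 kcal/mol): within the allowance; that allowance is the span's longer side from the median: a step can lie beyond the end nearer the median and within the allowance. This step is itself among the 122 steps counted.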